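Which bonds are made and which are lost when the two molecules in `O=[C:1]=[CH:8]Cl.CC(C)[CH:7]=[O:6]>>CC(C)[C@@H:7]1[C@@H:8](Cl)[C:1](=O)[O:6]1` combine, and what sits at each reacting atom?

As drawn, from left to right, this step is a [2+2] cycloaddition of a ketene with a carbonyl compound to a beta-lactone.

C8-C7 forms and C1-O6 forms. C8-C1 drops to a single bond and C7-O6 drops to a single bond; each of these atom pairs stays joined. On the left, the ketene carries a terminal oxygen on C1, and C8 bears a chlorine and a hydrogen. The aldehyde has O6 on C7, which also bears a hydrogen and an isopropyl group. On the right stands one molecule, with a four-membered ring of C1, C8, C7 and O6. In it, C1 is a carbonyl carbon whose doubly bonded oxygen lies outside the ring, C8 bears the chlorine and a hydrogen, and C7 bears the isopropyl group and a hydrogen. C7 and C8 are stereocentres, each with its configuration drawn.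

Electronic energies in the gas phase are used throughout; reaction energies are differences between the separate, relaxed molecules of the two sides; the two levels differ in how the energy is computed, not in the structures: the geometries are those of B3LYP-D3(BJ)/def2-SVP. At B3LYP/def2-SVP this step's reaction energy is -32.9 kcal/mol; at B3LYP-D3(BJ)/def2-SVP it is -38.1 kcal/mol; that is a shift of -5.2 kcal/mol. Over 383 counted steps of this class, the shift has a median of -5.6 kcal/mol, eight of ten from -7.2 kcal/mol to -4.3 kcal/mol; this step is among those counted and lies inside that span. For a further step of this class, its reaction energy at B3LYP/def2-SVP less 5.6 kcal/mol stands for the one at B3LYP-D3(BJ)/def2-SVP, give or take 1.6 kcal/mol, that span's farthest reach from its median; the margin tells how well the one level can stand in for the other in this class, not how accurate either is. For this step the rule yields -32.9 kcal/mol less 5.6 kcal/mol, that is -38.5 kcal/mol, against -38.1 kcal/mol at B3LYP-D3(BJ)/def2-SVP, 0.4 kcal/mol away, inside the margin.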